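`C[S@@:9](=O)[O:1][CH2:4][C:3]#[C:5]c1cccc(Cl)c1`

Two bonds have to change here: C5-S9 has to be made and C4-O1 has to be broken, in `C[S@@:9](=O)[O:1][CH2:4][C:3]#[C:5]c1cccc(Cl)c1>>C[S@@:9](=O)(=[O:1])[C:5](c1cccc(Cl)c1)=[C:3]=[CH2:4]`. As drawn, from left to right, this step is a [2,3] rearrangement of a propargyl sulfinate to an allenyl sulfone.

Reading the drawing the way I read any scheme, S9 starts out carrying a methyl group, one oxygen by a double bond, and O1. O1 is joined to the methylene carbon C4, C4 to C3, and C3 by a triple bond to C5, which bears the chlorophenyl ring. On the product side, O1-S9 rises to a double bond and C3-C4 gains double-bond character. The triple bond C5-C3 becomes a double bond, so C5, C3 and C4 end up as a chain of two double bonds. At the saddle point the reacting atoms form a ring of five atoms.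

That saddle point and the minima on both sides were optimised at B3LYP-D3(BJ)/def2-SVP in gas phase, and every other level here is a single point on those geometries. A chemist planning around a barrier has two plain questions. How far does its height differ from level to level? And what does the balance between the two ends of the step look like at each level?

Energies are given in electronic energy at B3LYP-D3(BJ)/def2-SVP in the gas phase, unless something else is named, and a barrier is counted from the reactant at its lowest located minimum.

Two of the other levels share one basis set, and they come first. Set against B3LYP-D3(BJ)/def2-SVP, B3LYP/6-31G(d)//B3LYP-D3(BJ)/def2-SVP raises the barrier, counted from the reactant at its lowest located minimum, by 1.8 kcal/mol, both in electronic energy in the gas phase. Its partner with that basis set is next: set against B3LYP-D3(BJ)/def2-SVP, B3LYP-D3(BJ)/6-31G(d)//B3LYP-D3(BJ)/def2-SVP lowers the barrier, counted from the reactant at its lowest located minimum, by 2.3 kcal/mol, both in electronic energy in the gas phase.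

Three more levels share a further basis set and differ in functional. Set against B3LYP-D3(BJ)/def2-SVP, B3LYP-D3(BJ)/def2-TZVP//B3LYP-D3(BJ)/def2-SVP lowers the barrier, counted from the reactant at its lowest located minimum, by 5.6 kcal/mol, both in electronic energy in the gas phase. Then comes the second of the three: set against B3LYP-D3(BJ)/def2-SVP, M06-2X/def2-TZVP//B3LYP-D3(BJ)/def2-SVP lowers the barrier, counted from the reactant at its lowest located minimum, by 1.7 kcal/mol, both in electronic energy in the gas phase. The third completes the set: set against B3LYP-D3(BJ)/def2-SVP, PBE0-D3(BJ)/def2-TZVP//B3LYP-D3(BJ)/def2-SVP lowers the barrier, counted from the reactant at its lowest located minimum, by 10.4 kcal/mol, both in electronic energy in the gas phase.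

For the saddle point itself, the barrier in electronic energy above the reactant at its lowest located minimum in the gas phase, always with the saddle point and the minima on both sides as optimised at B3LYP-D3(BJ)/def2-SVP, comes to 33.4 kcal/mol at B3LYP-D3(BJ)/def2-SVP, 35.2 kcal/mol at B3LYP/6-31G(d), 31.1 kcal/mol at B3LYP-D3(BJ)/6-31G(d), 27.8 kcal/mol at B3LYP-D3(BJ)/def2-TZVP, 31.7 kcal/mol at M06-2X/def2-TZVP and 23.0 kcal/mol at PBE0-D3(BJ)/def2-TZVP.

Now the two ends of the step. The geometry's own level has a reaction energy of 1.5 kcal/mol in electronic energy between the separate, relaxed molecules of the two sides at B3LYP-D3(BJ)/def2-SVP in the gas phase. Next on the list stands a reaction energy of 1.2 kcal/mol in electronic energy between the separate, relaxed molecules of the two sides at B3LYP/6-31G(d)//B3LYP-D3(BJ)/def2-SVP in the gas phase, and beside it a reaction energy of -3.1 kcal/mol in electronic energy between the separate, relaxed molecules of the two sides at B3LYP-D3(BJ)/6-31G(d)//B3LYP-D3(BJ)/def2-SVP in the gas phase. The three remaining levels begin with a reaction energy of -12.1 kcal/mol in electronic energy between the separate, relaxed molecules of the two sides at B3LYP-D3(BJ)/def2-TZVP//B3LYP-D3(BJ)/def2-SVP in the gas phase. Then comes a reaction energy of -7.6 kcal/mol in electronic energy between the separate, relaxed molecules of the two sides at M06-2X/def2-TZVP//B3LYP-D3(BJ)/def2-SVP in the gas phase, and the list closes with a reaction energy of -14.9 kcal/mol in electronic energy between the separate, relaxed molecules of the two sides at PBE0-D3(BJ)/def2-TZVP//B3LYP-D3(BJ)/def2-SVP in the gas phase.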